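In `CCC[C:4]#[N+:8][S-:5].c1ccc([C:9]#[CH:1])nc1>>CCC[c:4]1[n:8][s:5][cH:1][c:9]1-c1ccccn1`, a propyl group sits on C4, with the positive charge drawn on N8 and the negative charge on S5. On the alkyne, C9 bears a pyridine ring through the ring carbon next to the ring nitrogen, and C1 bears a hydrogen.

The step drawn here, read from left to right, is a 1,3-dipolar cycloaddition of a nitrile sulfide to an alkyne.

What are the molecules on each side? On the left stand the nitrile sulfide `CCC[C:4]#[N+:8][S-:5]`, in which S5 is bonded to N8 and N8 is triple-bonded to C4, and the alkyne `[CH:1]#[C:9]c1ccccn1`, with a triple bond between C9 and C1. On the right stands one molecule, `CCCc1nscc1-c1ccccn1`, a five-membered ring of one sulfur, one nitrogen and three carbons, uncharged as drawn.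

Which bonds are new? Two bonds form: C4-C9 joins the carbon bearing the propyl group to the carbon bearing the pyridine ring, and S5-C1 joins the sulfur to the carbon bearing the hydrogen. The ring atoms run C4, N8, S5, C1, C9.

Which bonds are gone? None of the bonds drawn on the left is lost. C4-N8 and C9-C1, each drawn triple there, stand as ring bonds on the right.

A reaction energy is the difference between the separate, relaxed molecules of the two sides; electronic energies in the gas phase are used throughout; only the level of the energy changes: the geometries are those of B3LYP-D3(BJ)/def2-SVP. The reaction energy of this step is -80.6 kcal/mol at M06-2X/def2-TZVP, -87.1 kcal/mol at ωB97M-V/def2-TZVP, a shift of -6.5 kcal/mol.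

Among the 396 steps counted for this class, the median shift is -6.8 kcal/mol and eight of ten fall between -7.8 kcal/mol and -5.9 kcal/mol; this step is among those counted and lies inside that span.

On a further step of the class, take 6.8 kcal/mol off its reaction energy at M06-2X/def2-TZVP to estimate the one at ωB97M-V/def2-TZVP, usually to within 1.0 kcal/mol, that span's farthest reach from its median; the margin is on the shift between the two levels alone, not on how accurate either level is. This step by the rule: -80.6 kcal/mol less 6.8 kcal/mol comes to -87.4 kcal/mol; the value computed at ωB97M-V/def2-TZVP is -87.1 kcal/mol, a gap of 0.3 kcal/mol, inside the margin.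

How often such an estimate holds was counted on some computed cases of the class; for further cases it may hold less often.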